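Which bonds change in this step, and what margin belongs on its barrier?

Look at the groups around the reacting atoms in the drawing: `C/[CH:5]=[CH:6]/[CH2:9][N+:2](C)(C)[O-:7]>>C[C@@H:5]([CH:6]=[CH2:9])[O:7][N:2](C)C`. As drawn, from left to right, this step is a [2,3]-Meisenheimer rearrangement of an allylic amine oxide.

In the reactant, N2 bears a formal positive charge, two methyl groups, the oxygen O7 with its formal negative charge, and the methylene carbon C9. C9 is bonded to C6, and C6 is double-bonded to C5, which carries a methyl group and a hydrogen; that double bond is drawn trans. The product is a hydroxylamine ether with no formal charges. C5-O7 forms and C9-N2 breaks. C5-C6 drops to a single bond, and C6-C9 rises to a double bond. In the product, C5 carries O7, the methyl group, a hydrogen and a vinyl group made of C6 and C9, and it is drawn as a stereocentre of one configuration.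

The level is B3LYP-D3(BJ)/def2-SVP throughout, and the kind of energy is electronic; as its zero a barrier has the reactant at its lowest located minimum; no structure was relaxed in a solvent model: each such model acts on the gas-phase geometries as they are. In the gas phase this step's barrier is 10.3 kcal/mol; in a conductor-like polarizable continuum model of toluene it is 13.5 kcal/mol: the change of medium shifts the barrier by +3.2 kcal/mol. Among the steps counted for the class, 45 in all, this change of medium moves the barrier by +2.4 kcal/mol in the median; +1.0 kcal/mol to +3.2 kcal/mol covers eight of ten steps; this step, itself counted, lies at the upper edge of that span. If a further step of this class is in question, its barrier in the gas phase plus 2.4 kcal/mol stands for the one in the conductor-like model of toluene; the margin that goes with the estimate is 1.4 kcal/mol, the farthest that the span runs from its median; the margin takes up the spread of the shift: how near a continuum model comes to a real solvent is another matter; at 1.4 kcal/mol the margin is over half of the median's 2.4 kcal/mol: the rule says which way the barrier shifts rather than how far. Worked through for this step, 10.3 kcal/mol plus 2.4 kcal/mol equals 12.7 kcal/mol, and the calculation in the conductor-like model of toluene has 13.5 kcal/mol, so that 0.8 kcal/mol lies between the two, inside the margin; with nothing added the gap would be 3.2 kcal/mol. This step's gas-phase barrier is better taken from ωB97M-V/def2-TZVP, which on the same geometries gives 21.0 kcal/mol.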